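`CO/[CH:9]=[CH:8]/[CH:4]=[CH2:3].C[C:1](c1ccco1)=[S:5]>>CO[C@@H:9]1[CH:8]=[CH:4][CH2:3][S:5][C@:1]1(C)c1ccco1`

`CO/[CH:9]=[CH:8]/[CH:4]=[CH2:3].C[C:1](C1CC1)=[S:5]>>CO[C@H:9]1[CH:8]=[CH:4][CH2:3][S:5][C@@:1]1(C)C1CC1`

Each of the two reactions drawn here, read from left to right, is a hetero-Diels-Alder reaction of a diene with a thiocarbonyl compound.

One change separates the two drawings: the group on C1 of the thiocarbonyl compound, a 2-furyl ring in the 2-furyl member and a cyclopropyl ring in the cyclopropyl member. That group sits directly on a reacting atom: C1 takes on a new bond. Everything else is shared. C1 also carries a methyl group and is double-bonded to S5. The diene in both members is a four-carbon chain running C3, C4, C8, C9, with a methylene end at C3 and a methoxy group on C9. In each reaction C9-C1 and C3-S5 are the new bonds. No bond breaks. C1-S5 drops to a single bond, C9-C8 drops to a single bond, and C4-C3 drops to a single bond, while C8-C4 rises to a double bond. Each product is a six-membered ring of S5, C1, C9, C8, C4 and C3, with one sulfur atom in it. In the ring, C1 holds the methyl group and the changed group, C9 holds the methoxy group and a hydrogen, and C3 is a methylene group bonded to S5. The one carbon-carbon double bond in the ring is at C8-C4.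

No lower barrier is named where the two lie within 1.0 kcal/mol; one set of geometries, from the gas phase, serves both media; all barriers here are electronic energies from one level, B3LYP-D3(BJ)/def2-SVP; the zero of both barriers is the separated molecules.

The barriers in the gas phase are 5.8 kcal/mol for the 2-furyl member and 9.9 kcal/mol for the cyclopropyl member; between the two lies a gap of 4.1 kcal/mol, the 2-furyl member being the lower.

In a conductor-like polarizable continuum model of acetonitrile, the 2-furyl member has a barrier of 7.5 kcal/mol and the cyclopropyl member one of 11.7 kcal/mol, a gap of 4.2 kcal/mol with the 2-furyl member as the lower.

Set against the gas phase, the conductor-like model of acetonitrile moves the 2-furyl member's barrier by +1.7 kcal/mol and the cyclopropyl member's by +1.8 kcal/mol; taken as the cyclopropyl member's barrier less the 2-furyl member's, the gap is +4.1 kcal/mol in the gas phase and +4.2 kcal/mol in the conductor-like model of acetonitrile, a move of 0.1 kcal/mol.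

For the 80 pairs counted in this class, which 107 reactions make up, a gap moves by 0.4 kcal/mol in the median where a barrier moves by 0.8 kcal/mol (sizes alone), and by 0.7 kcal/mol or less in eight pairs of ten; of the 57 pairs with a called gap in the gas phase the order is the same in the conductor-like model of acetonitrile for 55, the other way round for none and too close to call for 2; the class's count takes in this pair too.

If a further pair of this class is in question, the gap in the gas phase stands for the gap in the conductor-like model of acetonitrile, give or take 0.7 kcal/mol in eight cases of ten; the barriers themselves move at least twice as far: 0.8 kcal/mol in the median against 0.4 kcal/mol; these numbers leave aside how near the continuum model comes to the truth.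

For this pair the gap's move is 0.1 kcal/mol: within the 0.7 kcal/mol that covers eight cases of ten; the pair's order holds: the 2-furyl member has the lower barrier in the gas phase and in the conductor-like model of acetonitrile.

How often such an estimate holds was counted on some computed cases of the class; for further cases it may hold less often.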